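The groups on and next to the reacting atoms can be read from the step as drawn, `CCC(=O)[N-:7][N+:3](C)=[CH2:8].c1coc([C:9]#[CH:2])n1>>CCC(=O)[N:7]1[N:3](C)[CH2:8][C:9](c2ncco2)=[CH:2]1`.

The step drawn here, read from left to right, is a 1,3-dipolar cycloaddition of an azomethine imine to an alkyne.

What stands on the left-hand side? There are two molecules. The azomethine imine `[CH2:8]=[N+:3](C)[N-:7]C(=O)CC` holds an open chain of three atoms: N7, N3 and C8. N7 carries a negative formal charge and a propanoyl group, an ethyl chain on a carbonyl carbon. N3, the middle atom, carries a positive formal charge and a methyl group, and a double bond joins it to C8, a methylene end.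

The alkyne `[CH:2]#[C:9]c1ncco1` has its triple bond between C9 and C2. C9 is bonded to an oxazole ring, at the ring carbon that lies between the ring oxygen and the ring nitrogen. C2 carries one hydrogen.

What stands on the right-hand side? There is one molecule, `CCC(=O)[N:7]1[CH:2]=[C:9](c2ncco2)[CH2:8][N:3]1C`. It holds a new five-membered ring of N7, N3, C8, C9 and C2, and neither nitrogen of that ring bears a formal charge.

Which bonds are new? Two bonds form. C8-C9 forms between the methylene end and the alkyne carbon that bears the oxazole ring. N7-C2 forms between the acylated nitrogen and the alkyne carbon that bears the hydrogen.

Which bonds are gone? No bond breaks as drawn. C8-N3 drops to a single bond, and C9-C2 drops to a double bond.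

A reaction energy is the difference between the separate, relaxed molecules of the two sides; all energies are electronic energies in the gas phase; the geometries come from B3LYP-D3(BJ)/def2-SVP and stay the same at both levels.

The reaction energy of this step is -72.4 kcal/mol at B3LYP-D3(BJ)/def2-SVP, -70.8 kcal/mol at ωB97M-V/def2-TZVP; the shift is +1.6 kcal/mol.

In this class, with 448 steps counted, the same change of level shifts the reaction energy by +1.9 kcal/mol in the median, by +0.8 kcal/mol to +3.0 kcal/mol in eight of ten; among those counted, this step lies inside that span.

On a further step of the class, its reaction energy at B3LYP-D3(BJ)/def2-SVP plus 1.9 kcal/mol stands for the one at ωB97M-V/def2-TZVP; 1.1 kcal/mol is the margin, as far as that span reaches from the median; that margin is on the change of level alone; 1.1 kcal/mol of margin on a median of 1.9 kcal/mol is more than half: what carries to a further step is the direction of the shift more than its size.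

This step by the rule: -72.4 kcal/mol plus 1.9 kcal/mol comes to -70.5 kcal/mol; the value computed at ωB97M-V/def2-TZVP is -70.8 kcal/mol; the two values lie 0.3 kcal/mol apart, inside the margin; taken over unchanged, the value at B3LYP-D3(BJ)/def2-SVP would lie 1.6 kcal/mol from the one at ωB97M-V/def2-TZVP.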